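`CC(C)(C)[N:3](C)[O:8][CH:2](C)O`

Two bonds to track. C2-N3 forms. C2-O8 breaks. That is the whole list of changes, and I want it fixed in my mind at the start.

The starting molecule is `CC(C)(C)[N:3](C)[O:8][CH:2](C)O`. N3 carries a tert-butyl group, a methyl group and O8. O8 is bonded on its other side to C2. C2 itself holds a methyl group, a hydroxyl group and one hydrogen. The target is `CC(C)(C)[N+:3](C)([O-:8])[CH:2](C)O`. There C2 sits on N3, which now has four substituents and a formal positive charge. O8 stays on N3 and has a formal negative charge. The bond between N3 and O8 is drawn single on both sides, so I leave it alone.

I read this as a shift of the carbon group from O8 to its neighbour N3. C2 leaves one atom and lands on the atom next door.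

My questions are these. Where do C2, N3 and O8 stand at the start of the stretch in which the bonds change? Where on that stretch does the transition state lie? How high is the barrier? Does the path show one stage or several?

I need conventions in place. On the bonding measures: by bond order is meant the Wiberg bond order in the IAO basis, by charge the IAO charge. On the energies: barriers are counted from the minimum at the reactant end of the path; unless something else is named they are given in electronic energy, in the gas phase, at B3LYP-D3(BJ)/def2-SVP.

Now I walk the path from the reactant end. I look at the triangle of C2, N3 and O8 and ask for both distances to C2. The calculation finds that at 3% of the stretch of the path in which the bonds change the electronic energy at B3LYP-D3(BJ)/def2-SVP in the gas phase is 21.3 kcal/mol above the minimum at the reactant end of the path, with C2-N3 at 2.23 Å (bond order 0.02), C2-O8 at 1.53 Å (0.85).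

I note those values and move on. The thing to watch next is the same pair of distances at the top of the profile. But I must locate the top. In the computed path, the transition state comes at 71% of the stretch of the path in which the bonds change. As for its character, judged by how far the bond changes have come, the transition state is central.

At that spot I look again at C2 between its two partners, and at 71% of the stretch of the path in which the bonds change the electronic energy at B3LYP-D3(BJ)/def2-SVP in the gas phase is 70.7 kcal/mol above the minimum at the reactant end of the path, with C2-N3 at 1.95 Å (bond order 0.38), C2-O8 at 1.98 Å (0.32).

Each bond has its own midpoint of change, and I take them one at a time. For the bond to nitrogen, C2-N3 is half changed at 73% of the stretch of the path in which the bonds change. For the bond to oxygen, C2-O8 is half changed at 58% of that stretch.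

Next, the shape of the profile. Is there any resting place along the way? The computed profile says that the path runs in one stage.

That leaves the height. The shift of C2 costs a barrier of 70.7 kcal/mol in electronic energy above the minimum at the reactant end of the path at B3LYP-D3(BJ)/def2-SVP in the gas phase. A second treatment on the same geometries yields a barrier of 71.1 kcal/mol in electronic energy above the minimum at the reactant end of the path at ωB97M-V/def2-TZVP//B3LYP-D3(BJ)/def2-SVP in the gas phase.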